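In `O=[CH:8][CH2:9][NH:3][OH:1]` the methylene carbon C9 stands between two groups: on one side the aldehyde carbon C8, which carries a carbonyl oxygen and one hydrogen, on the other the nitrogen N3, which carries one hydrogen and the hydroxyl oxygen O1. The chain from C8 through C9 and N3 to O1 is thus four atoms long, and its two ends are unbonded in the reactant. The products are `[NH:3]=[CH2:9]` and `O=[CH:8][OH:1]`, so the chain is cut in two places. C9-C8 breaks and N3-O1 breaks, which frees the hydroxyl group from nitrogen and the formyl group from the methylene carbon. C8-O1 forms, and this joins the two freed groups into the acid. C9-N3 rises to a double bond and remains as the imine. All four changes involve only C8, C9, N3 and O1, and at the saddle point these reacting atoms form a ring of four atoms. The hydrogen atoms keep their places: the one on O1 travels with its oxygen, and the one on N3 stays on nitrogen.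

The saddle point and the minima on both sides of it were optimised at B3LYP-D3(BJ)/def2-SVP; every other level is a single point on those geometries. A convention is needed at this stage: unless something else is named, an energy here is an electronic energy at B3LYP-D3(BJ)/def2-SVP in the gas phase, and a barrier is counted from the minimum at the reactant end of the path. How high is the climb to a four-membered ring in which two bonds are given up while one is made? For the geometry's own level the calculation gives a barrier of 50.7 kcal/mol in electronic energy above the minimum at the reactant end of the path at B3LYP-D3(BJ)/def2-SVP in the gas phase. Where does the path end? The calculation gives a reaction energy of -39.3 kcal/mol in electronic energy between the minima at the two ends of the path at B3LYP-D3(BJ)/def2-SVP in the gas phase.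

How does the number move when the same functional is taken bare of its dispersion term? The calculation then gives a barrier of 51.0 kcal/mol in electronic energy above the minimum at the reactant end of the path at B3LYP/def2-SVP//B3LYP-D3(BJ)/def2-SVP in the gas phase, along with a reaction energy of -40.3 kcal/mol in electronic energy between the minima at the two ends of the path at B3LYP/def2-SVP//B3LYP-D3(BJ)/def2-SVP in the gas phase. As to the term itself, at B3LYP-D3(BJ)/def2-SVP, in electronic energy, the D3(BJ) dispersion term moves the barrier, counted from the minimum at the reactant end of the path, by 0.3 kcal/mol, which counts as about the same.

What does the other functional, with its own basis set, make of the same geometries? Here the calculation gives a barrier of 60.4 kcal/mol in electronic energy above the minimum at the reactant end of the path at M06-2X/def2-TZVP//B3LYP-D3(BJ)/def2-SVP in the gas phase, and the end of the path comes out as a reaction energy of -36.3 kcal/mol in electronic energy between the minima at the two ends of the path at M06-2X/def2-TZVP//B3LYP-D3(BJ)/def2-SVP in the gas phase. Set against the geometry's own level, going from B3LYP-D3(BJ)/def2-SVP to M06-2X/def2-TZVP//B3LYP-D3(BJ)/def2-SVP, in electronic energy in the gas phase, raises the barrier, counted from the minimum at the reactant end of the path, by 9.8 kcal/mol.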